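Notes on one pair: `CCOC(=O)[N-:8]/[N+:6](C)=[N:4]/C.C[CH:5]=[CH2:2]>>CCOC(=O)[N:8]1[N:6](C)[N:4](C)[CH2:2][C@@H:5]1C` and `COC(=O)C[N-:8]/[N+:6](C)=[N:4]/C.C[CH:5]=[CH2:2]>>COC(=O)C[N:8]1[N:6](C)[N:4](C)[CH2:2][C@@H:5]1C`.

One class holds both reactions shown: taken from left to right as drawn, either one is a 1,3-dipolar cycloaddition of an azimine to an alkene.

What stays the same in both: the alkene, with its double bond C2-C5 and a methyl group on C5, and the azimine chain N4, N6, N8, with one methyl group on N4 and one on N6. The alkene and the azimine are the two molecules of each left-hand side. In the azimine, N4-N6 is a double bond, N6 bears a formal plus charge and N8 a formal minus charge. The right-hand side of each reaction is one molecule holding a five-membered ring of N8, N6, N4, C2 and C5, with no formal charges. Two bonds are new there: N4-C2 and N8-C5. C2-C5 drops to a single bond; N4-N6 drops to a single bond. C5 is drawn as a stereocentre in the product. The one changed group sits on N8, an atom whose bonds change, on both sides of the arrow. In the ethoxycarbonyl member it is an ethyl ester whose carbonyl carbon is bonded directly to N8. In the (methoxycarbonyl)methyl member it is a methyl ester attached through a methylene, with that methylene between the carbonyl carbon and N8.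

A reaction energy is, for both members, the difference between the separate, relaxed molecules of the two sides, left-hand side subtracted from right-hand side; the four reaction energies are electronic energies, computed for the gas phase; two reaction energies within 1.0 kcal/mol of each other are too close to call; otherwise the more negative one is named as the lower; the structures of reactants and products were optimised once, at B3LYP-D3(BJ)/def2-SVP, and both levels use them.

At B3LYP-D3(BJ)/def2-SVP the ethoxycarbonyl member shows a reaction energy of -48.2 kcal/mol, the (methoxycarbonyl)methyl member one of -32.5 kcal/mol: the ethoxycarbonyl member is lower in reaction energy by 15.7 kcal/mol.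

At B3LYP-D3(BJ)/def2-TZVP, -39.1 kcal/mol is computed as the reaction energy of the ethoxycarbonyl member, -23.5 kcal/mol as that of the (methoxycarbonyl)methyl member: a difference of 15.6 kcal/mol, and the ethoxycarbonyl member lies lower.

On paper, the (methoxycarbonyl)methyl member's reaction forwards and the ethoxycarbonyl member's backwards add up to an exchange, whose energy is the (methoxycarbonyl)methyl member's reaction energy less the ethoxycarbonyl member's.

The step from B3LYP-D3(BJ)/def2-SVP to B3LYP-D3(BJ)/def2-TZVP changes the reaction energy of the ethoxycarbonyl member by +9.1 kcal/mol and that of the (methoxycarbonyl)methyl member by +9.0 kcal/mol: the difference goes from +15.7 kcal/mol to +15.6 kcal/mol, a change of 0.1 kcal/mol.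

In this class, where 300 pairs of 222 reactions are counted, a pair's difference changes by a median of 0.6 kcal/mol, against 10.1 kcal/mol for a reaction energy alone, both as sizes; in eight pairs out of ten the change is 1.4 kcal/mol or less; ranking is possible at B3LYP-D3(BJ)/def2-SVP for 235 pairs: at B3LYP-D3(BJ)/def2-TZVP the ranking comes out the same in 212, opposite in 1, too close to call in 22; this pair was itself counted for the class.

Looking ahead to the next pair of this class, no correction is applied: the difference at B3LYP-D3(BJ)/def2-SVP is taken over at B3LYP-D3(BJ)/def2-TZVP, and eight times out of ten that misses by 1.4 kcal/mol or less; of the 235 ranked pairs the ranking survives in 212; one reaction energy alone shifts by 10.1 kcal/mol in the median, at least double the 0.6 kcal/mol of a difference; the accuracy of either level is not what these counts test.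

Held against that rule, this pair's difference changes by 0.1 kcal/mol, within the rule's 1.4 kcal/mol; the ranking is the same both times: the ethoxycarbonyl member lies lower at B3LYP-D3(BJ)/def2-SVP and at B3LYP-D3(BJ)/def2-TZVP.

How often such an estimate holds was counted on some computed cases of the class; for further cases it may hold less often.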